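Which bonds change in this step, and how high is its barrier?

Begin with the groups on the reacting atoms, as the drawing has them: `C[Se@@:2](=[O:4])[CH2:7][CH2:1]c1ccc(Br)cc1>>C[Se:2][OH:4].Brc1ccc([CH:1]=[CH2:7])cc1`. As drawn, from left to right, this step is a selenoxide syn elimination.

In the reactant, Se2 bears a methyl group, the oxygen O4 by a drawn double bond, and the methylene carbon C7, and it is drawn as a stereocentre. C7 links Se2 to C1, a second methylene carbon, which carries H1 and one further hydrogen. C1 stands directly on a benzene ring, with the bromine para to it. H1 passes from C1 to O4: H1-C1 breaks and H1-O4 forms. C7-Se2 breaks in the same step, and C1-C7 rises to a double bond. Two molecules stand on the right. One is para-bromostyrene, whose vinyl group is made of C1 and C7. The other is a small selenium compound in which Se2 bears the methyl group and O4 bears the former H1, and a single bond joins Se2 to O4, where the reactant has a double one.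

Each barrier stands above the reactant at its lowest located minimum; the level is B3LYP-D3(BJ)/def2-SVP throughout, and the kind of energy is electronic; a solvent model enters by single points alone, on the geometries optimised in the gas phase. This step's barrier stands at 18.4 kcal/mol in the gas phase and at 19.0 kcal/mol in a conductor-like polarizable continuum model of toluene, and the shift is +0.6 kcal/mol. Across the 134 steps counted in this class, the median of the shifts is +1.1 kcal/mol, and +0.4 kcal/mol to +1.5 kcal/mol is the span of eight in ten; this step belongs to those counted and lies within that span. As for a further step of this class, its barrier in the gas phase plus 1.1 kcal/mol stands for the one in the conductor-like model of toluene, plus or minus 0.7 kcal/mol (so far does the span reach from its median); the margin is as wide as the shift scatters in the class and says nothing of a model's accuracy; with 0.7 kcal/mol of margin on 1.1 kcal/mol, eight cases of ten share the sign of the shift, while its size runs from +0.4 kcal/mol to +1.5 kcal/mol. Carried out on this step, the rule gives 18.4 kcal/mol plus 1.1 kcal/mol, that is 19.5 kcal/mol; the calculation in the conductor-like model of toluene gives 19.0 kcal/mol; the gap, 0.5 kcal/mol, lies inside the margin; with nothing added the gap would be 0.6 kcal/mol.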